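The drawing `[NH:6]([c:7]1cc2c(c[cH:2]1)nc(C(F)(F)F)[nH]2)[C:1]([C@@H:4]([c:5]1ccccc1)S(=O)(=O)O)=[O:8]` serves for both ends of the motion. Starting at the sulfonic acid group, the path runs to C4, which also bears the phenyl ring through C5, and on to the carbonyl carbon C1 with its oxygen O8. From C1 the chain reaches N6, which holds H6 and C7, an atom in the six-membered ring of a benzimidazole whose five-membered ring carries a trifluoromethyl group. C1-N6 is the moving part. The motion is a turn around the carbon-nitrogen bond in an N-aryl amide. The side of O8 is held by C7 at the outset and by H6 at the finish. The neural network potential OrbMol v2 produced energies and geometries.

The forecaster read the starting form as the extended kind of secondary anilide, with the aryl ring almost in the amide plane and conjugated with it. The end form, it was reasoned, pushed that ring toward the crowded C4 with its phenyl and sulfonic acid groups, forcing it out of plane at a cost in conjugation and strain. The sulfonic acid hydroxyl was thought able to donate a hydrogen bond to O8 throughout, helping both ends about equally, while a contact from H6 to a sulfonyl oxygen was credited to the starting form alone, which placed the end form somewhat higher. The barrier was attributed to breaking the donation from the nitrogen lone pair into the carbonyl. That donation was judged weaker than in an alkyl amide, as the electron-poor benzimidazole shared the lone pair, with the sulfonyl group on C4 partly offsetting this and crowding at C4 raising the starting form a little. At the saddle point the forecaster pictured N6 turning pyramidal and C1-N6 stretching as its partial double bond was lost.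

The potential was built to copy ωB97M-V/def2-TZVPD. The torsion angle O8-C1-N6-H6 is about 180° at the outset, 68° at the top and about 0° at the finish. The dihedral angle O8-C1-N6-C7 reads -63° at the top, against about 0° at the outset and about -175° at the finish. Barriers start from the starting form, as gas-phase electronic energy. The computed path has a barrier of 23.8 kcal/mol. One initial conformer underlies the barrier. For the barrier the forecast was 16.0 kcal/mol, 7.8 kcal/mol too low. The same path gives a return barrier of 21.4 kcal/mol. The end lies 2.4 kcal/mol above the start. The guess of 3.5 kcal/mol for end minus start was 1.1 kcal/mol too high.

The geometry of the path comes next. At the top C1-N6 is 1.43 Å; it is 1.34 Å at the outset and 1.35 Å at the finish. For the axis at the transition state the guess, 1.43 Å, equals what was computed. The total of the bond angles around N6 is 360° at the outset, about 340° at the top and 360° at the finish. At the top C7 and H6 straddle the carbonyl plane and lean toward O8. A turn about N6-C7 comes with the motion. The tilt about N6-C7, counted from flat, is about 0° at the outset, about 45° at the top and about 70° at the finish. C1-C4 turns as well on the way. The torsion O8-C1-C4-C5 reads 158° at the top, against about -170° at the outset and about -130° at the finish. At the outset C1-C4 is 1.54 Å, at the top 1.53 Å, at the finish 1.53 Å. Only one of the two ways over the top was calculated.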